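The bonds to be made in `[CH:8]#[N+:4][CH2-:1].C[C:3](C1OCCO1)=[CH2:6]>>C[C@:3]1(C2OCCO2)[CH:8]=[N:4][CH2:1][CH2:6]1` are C8-C3 and C1-C6. The step drawn here, read from left to right, is a 1,3-dipolar cycloaddition of a nitrile ylide to an alkene.

And which bonds are broken? None is broken as drawn; C3-C6 drops to a single bond.

What does each molecule bring to the reacting atoms? `[CH:8]#[N+:4][CH2-:1]` is the nitrile ylide, a chain of three atoms: C8 carries one hydrogen and a triple bond to N4, N4 has the formal positive charge, and C1 is a methylene end with the formal negative charge. `[CH2:6]=[C:3](C)C1OCCO1` is the alkene: C6 is its methylene end, and C3 carries a methyl group and a dioxolane ring, joined through the ring carbon that lies between the two oxygens.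

What is new in the product? `C[C@:3]1(C2OCCO2)[CH:8]=[N:4][CH2:1][CH2:6]1` has a five-membered ring of C3, C8, N4, C1 and C6. C3 is now a stereocentre with four carbon neighbours, and C8 carries one hydrogen and a double bond to N4.

Geometries from B3LYP-D3(BJ)/def2-SVP; on them electronic energies in the gas phase, barriers from the separated molecules.

The barrier of this step: 4.9 kcal/mol at B3LYP-D3(BJ)/def2-SVP; 7.0 kcal/mol at B3LYP-D3(BJ)/def2-TZVP; the move, +2.1 kcal/mol.

The class's own record, 250 steps computed alike: a median move of +1.9 kcal/mol, eight of ten from +1.4 kcal/mol to +2.6 kcal/mol: this step lies inside that span.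

For a next step computed alike expect the barrier at B3LYP-D3(BJ)/def2-TZVP within 0.7 kcal/mol of its barrier at B3LYP-D3(BJ)/def2-SVP plus the class's median: eight of ten or more of the counted steps lay inside.

If nothing is added, this step's barrier at B3LYP-D3(BJ)/def2-SVP is 2.1 kcal/mol off the one at B3LYP-D3(BJ)/def2-TZVP; counting the median in, the sum is 6.8 kcal/mol, the distance 0.2 kcal/mol: within the allowance.

None of the 250 steps counted is this step.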